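`C=CC[N+:2](=[CH2:1])[O-:9].Fc1ccc([C:7]#[CH:4])cc1`

Across four nitrones that add to one and the same alkyne and differ only in the group on N2, which quantity changes from member to member along with the barrier?

The shared reaction, in the allyl member, is `C=CC[N+:2](=[CH2:1])[O-:9].Fc1ccc([C:7]#[CH:4])cc1>>C=CC[N:2]1[CH2:1][CH:4]=[C:7](c2ccc(F)cc2)[O:9]1`. Two bonds form. C1-C4 joins the methylene end of the nitrone to the alkyne carbon that bears a hydrogen, and O9-C7 joins the oxygen to the alkyne carbon that bears the fluorinated benzene ring. In the same step, C1-N2, drawn double in the nitrone, drops to a single bond, and C4-C7 is drawn triple in the alkyne and double in the product. N2 carries a formal plus charge and O9 a formal minus charge in the nitrone, and the product is drawn without charges. At the transition state the reacting atoms C1, N2, O9, C7 and C4 form a ring of five atoms, in all four members. The drawn product holds a five-membered ring in which N2 is bonded to C1 and to O9.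

What differs is one group, and it stands on N2, the middle atom of the chain C1, N2, O9. N2 belongs to neither of the new bonds: it is one bond away from C1 and one bond away from O9, and the varied group is attached there. Beside the allyl nitrone stand `C=[N+]([O-])C1CC1`, with its cyclopropyl group, `C=[N+]([O-])CC(=O)OC`, with its (methoxycarbonyl)methyl group, and `C=[N+]([O-])c1ccccc1`, with its phenyl group. The alkyne partner is `C#Cc1ccc(F)cc1` throughout.

Two groupings can be read off these drawings. In the allyl and (methoxycarbonyl)methyl members, N2 is bonded to a methylene carbon, and the next carbon along carries a double bond: to carbon in the allyl group, to oxygen in the ester group. In the cyclopropyl and phenyl members, N2 is bonded directly to a ring carbon, of a three-membered ring in the one and of a six-membered benzene ring in the other. Do the barriers divide along these groupings, or along some other line?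

To compare the members, a common footing is needed: what follows is electronic energy at ωB97M-V/def2-TZVP on geometries from B3LYP-D3(BJ)/def2-SVP in the gas phase, with each barrier counted from the separated molecules, wherever nothing else is named. The calculation places the four members in rising order of the barrier in electronic energy above the separated molecules at ωB97M-V/def2-TZVP//B3LYP-D3(BJ)/def2-SVP in the gas phase: the phenyl member, 9.1 kcal/mol, and the (methoxycarbonyl)methyl member, 9.4 kcal/mol, about the same; the allyl member, 12.6 kcal/mol, and the cyclopropyl member, 12.8 kcal/mol, about the same. The four barriers span a range of 3.7 kcal/mol between the lowest and the highest value of the barrier in electronic energy above the separated molecules at ωB97M-V/def2-TZVP//B3LYP-D3(BJ)/def2-SVP in the gas phase in the series.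

Which quantity moves along with these barriers? Each candidate can be taken in turn, beginning with a geometry. How long is the forming carbon-carbon bond at the saddle point? The optimised structures arrange the members in rising order of the length of C1-C4 at the transition state: the cyclopropyl member, 2.09 Å; the allyl member, 2.15 Å, and the (methoxycarbonyl)methyl member, 2.16 Å, and the phenyl member, 2.18 Å, about the same.

Next comes the question of how far each new bond has come, and with it the charges on the reacting atoms. Here the charges are IAO charges and the bond orders are of Wiberg's kind, in the IAO basis, at B3LYP-D3(BJ)/def2-SVP. Taking the carbon-carbon bond, C1-C4 has made 36% of its change in bond order at the transition state of the allyl member, and C1-C4 has made 39% of its change in bond order at the transition state of the cyclopropyl member. In the remaining pair, C1-C4 has made 34% of its change in bond order at the transition state of the (methoxycarbonyl)methyl member, and C1-C4 has made 33% of its change in bond order at the transition state of the phenyl member.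

The carbon-oxygen bond is the other one to ask about. For the first pair, O9-C7 has made 24% of its change in bond order at the transition state of the allyl member, and O9-C7 has made 22% of its change in bond order at the transition state of the cyclopropyl member. For the second pair, O9-C7 has made 23% of its change in bond order at the transition state of the (methoxycarbonyl)methyl member, and O9-C7 has made 22% of its change in bond order at the transition state of the phenyl member. Comparing the two new bonds within the cyclopropyl member, at the transition state of the cyclopropyl member, O9-C7 is less advanced than C1-C4. As for the place of the saddle point along the path, the transition state is early in all four members.

What charge does the oxygen carry at that point, one bond away from the varied group's anchor N2? The calculation finds a charge of -0.44 e on O9 at the transition state of the allyl member and a charge of -0.46 e on O9 at the transition state of the cyclopropyl member. Beside these stand a charge of -0.45 e on O9 at the transition state of the (methoxycarbonyl)methyl member and a charge of -0.46 e on O9 at the transition state of the phenyl member.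

And the alkyne carbon that bears a hydrogen, the partner of C1 in the new carbon-carbon bond? Its atom carries a charge of -0.26 e on C4 at the transition state of the allyl member and a charge of -0.24 e on C4 at the transition state of the cyclopropyl member. The other two members have a charge of -0.26 e on C4 at the transition state of the (methoxycarbonyl)methyl member and a charge of -0.25 e on C4 at the transition state of the phenyl member.

One candidate remains, and it looks at the two ends of the reaction and at no point between them. Now the reaction energies, from the separate reactants to the separate product. The calculation arranges the members in rising order of the reaction energy in electronic energy between the separate, relaxed molecules of the two sides at ωB97M-V/def2-TZVP//B3LYP-D3(BJ)/def2-SVP in the gas phase: the (methoxycarbonyl)methyl member, -55.8 kcal/mol; the phenyl member, -54.3 kcal/mol; the allyl member, -52.4 kcal/mol, and the cyclopropyl member, -52.4 kcal/mol, about the same. Does the reaction energy go along with the barrier here?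

Among the four members, in every pair that differs in both, the lower barrier in electronic energy above the separated molecules at ωB97M-V/def2-TZVP//B3LYP-D3(BJ)/def2-SVP in the gas phase goes with the lower reaction energy between the separate, relaxed molecules of the two sides.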